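Frontier orbitals first, and for that the two molecules need names: partner A is `O=[C:1]=[C:9](Cl)Cl`, which bears C1 and C9, and partner B is `C[C:5]#[C:8]CC`, which bears C5 and C8. The calculation places the HOMO of partner A at -6.5 eV at B3LYP-D3(BJ)/def2-SVP and the LUMO of partner A at -2.6 eV at B3LYP-D3(BJ)/def2-SVP. On the other molecule stand the HOMO of partner B at -6.7 eV at B3LYP-D3(BJ)/def2-SVP and the LUMO of partner B at 1.2 eV at B3LYP-D3(BJ)/def2-SVP. Which pairing of an occupied with an empty orbital is the closer one? The gap from the HOMO of partner A to the LUMO of partner B at B3LYP-D3(BJ)/def2-SVP, 7.7 eV, is larger than the gap from the HOMO of partner B to the LUMO of partner A at B3LYP-D3(BJ)/def2-SVP, 4.2 eV.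

The structures come next: `O=[C:1]=[C:9](Cl)Cl.CC[C:8]#[C:5]C>>CC[C:8]1=[C:5](C)[C:1](=O)[C:9]1(Cl)Cl`. The step drawn here, read from left to right, is a [2+2] cycloaddition of a ketene with an alkyne to a cyclobutenone.

What can be read off the drawing? C1 is the carbonyl carbon of partner A, doubly bonded to oxygen and to C9, and C9 bears two chlorine atoms. In partner B, C5 and C8 are joined by a triple bond; C5 bears a methyl group and C8 an ethyl group. Two new bonds form, C9-C8 and C1-C5. C9-C1 drops to a single bond, and C5-C8 ends as a double bond. The product holds a four-membered ring. The drawing leaves the rest open. Do the two new bonds progress at one pace? Where between the two ends of the path does the saddle point lie? How high is it, and where does the step end?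

Is there a saddle point to talk about at all? The optimised structure has a single imaginary frequency of 105i cm-1. What are its distances? It holds 2.75 Å for C9-C8 and 1.72 Å for C1-C5 at the transition state. Progress needs a second measure: by bond order is meant the Wiberg bond order in the IAO basis, by charge the IAO charge, at B3LYP-D3(BJ)/def2-SVP. The two forming bonds come out with C9-C8 with a bond order of 0.12 at the transition state and C1-C5 with a bond order of 0.56. The bonds already present in the partners show C9-C1 with a bond order of 1.42 and C5-C8 with a bond order of 2.20. Put as progress, C9-C8 stands at 12% of its change in bond order, and C1-C5 stands at 55% of its change in bond order. At the transition state, C9-C8 is less advanced than C1-C5.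

And the position of the whole structure on the path? On average the two forming bonds stand at 34% of their change in bond order at the transition state, and the saddle point is early.

Which partner gives electrons on the way there? Partner B has given up 0.35 e of charge at the transition state, and partner A has taken up 0.35 e of charge at the transition state.

Energies need a convention before they mean anything: what follows is electronic energy at ωB97M-V/def2-TZVP on geometries from B3LYP-D3(BJ)/def2-SVP in the gas phase, with each barrier counted from the complex of the two partners, wherever nothing else is named. What does bending each partner into shape cost? The electronic distortion energy of partner A at B3LYP-D3(BJ)/def2-SVP in the gas phase, 28.9 kcal/mol, is larger than that of partner B, 7.6 kcal/mol. Against that cost stands an electronic interaction energy of -31.2 kcal/mol between the two distorted partners at the transition state at B3LYP-D3(BJ)/def2-SVP in the gas phase.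

How high is the step itself? The calculation arrives at a barrier that comes to 15.8 kcal/mol in electronic energy above the complex of the two partners at ωB97M-V/def2-TZVP//B3LYP-D3(BJ)/def2-SVP in the gas phase. One question remains, the end of the step, and there comes a reaction energy that comes to -53.4 kcal/mol in electronic energy between the minima at the two ends of the path at ωB97M-V/def2-TZVP//B3LYP-D3(BJ)/def2-SVP in the gas phase.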